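`COC(=O)[C:3]1=[C:8](Br)[N:6](C)[C:2](=[O:4])[C:7]1=[O:1]>>COC(=O)[C:3](/[C:8](Br)=[N:6]/C)=[C:7]=[O:1].[C-:2]#[O+:4]`

`COC(=O)[C:3]1=[C:8](C(F)(F)F)[N:6](C)[C:2](=[O:4])[C:7]1=O>>COC(=O)[C:3](/[C:8](C(F)(F)F)=[N:6]/C)=[C:7]=O.[C-:2]#[O+:4]`

Taken from left to right as drawn, the one reaction is a loss of carbon monoxide from a pyrrole-2,3-dione to an imidoylketene and so is the other.

One group separates the two drawings: the bromo member carries a bromine atom on C8, and the trifluoromethyl member carries a trifluoromethyl group on that same carbon. On the left-hand side of each reaction stands a single molecule, a five-membered ring made of N6, C2, C7, C3 and C8. It has a methyl group on N6, a methyl ester on C3, carbonyl groups on C2 and C7, and a double bond between C3 and C8. On the right-hand side stand two molecules, an open chain and carbon monoxide, and the ring is gone.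

In both members two bonds break, N6-C2 and C2-C7. That cuts C2 and its oxygen O4 out of the ring, and the pair stands on the right as carbon monoxide, where C2-O4 rises to a triple bond. In the open chain, N6-C8 rises to a double bond, C7-C3 rises to a double bond, and C3-C8 drops to a single bond. No pair of atoms gains a bond where the left-hand side has none.

The changed group stands on C8 on both sides, so it sits on an atom whose bonds change: N6-C8 and C3-C8 both end there. Of the two broken bonds, N6-C2 begins at N6, next to C8, and C2-C7 lies further off.

In the solvent model no structure is relaxed again: reactants and products stand as optimised in the gas phase; what is compared throughout is the electronic reaction energy at B3LYP-D3(BJ)/def2-SVP; a difference of 1.0 kcal/mol or less is too close to call; above that, the lower reaction energy is the more negative or less positive one; a reaction energy is, for both members, the difference between the separate, relaxed molecules of the two sides, left-hand side subtracted from right-hand side.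

In the gas phase the bromo member shows a reaction energy of 30.8 kcal/mol, the trifluoromethyl member one of 35.2 kcal/mol; the difference comes to 4.4 kcal/mol, and the lower value belongs to the bromo member.

For the reaction energy in a conductor-like polarizable continuum model of toluene the calculation returns 33.0 kcal/mol for the bromo member and 37.2 kcal/mol for the trifluoromethyl member, so that the bromo member lies 4.2 kcal/mol lower.

Run the trifluoromethyl member's reaction forwards and the bromo member's backwards, on paper: the energy of that exchange is the trifluoromethyl member's reaction energy less the bromo member's.

Between the gas phase and the conductor-like model of toluene the shifts in reaction energy are +2.2 kcal/mol for the bromo member, +2.0 kcal/mol for the trifluoromethyl member; that takes the difference from +4.4 kcal/mol to +4.2 kcal/mol: a change of 0.2 kcal/mol.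

For this class the count runs over 202 pairs, which draw on 139 reactions: the median sizes are 2.3 kcal/mol for the shift of a reaction energy and 0.4 kcal/mol for the change of a difference; in eight pairs out of ten the change stays at 0.8 kcal/mol or less; ranking is possible in the gas phase for 150 pairs: in the conductor-like model of toluene the ranking comes out the same in 139, opposite in none, too close to call in 11; that count includes this pair.

Looking ahead to the next pair of this class, carry the difference in the gas phase over unchanged; eight times out of ten the difference in the conductor-like model of toluene lies within 0.8 kcal/mol of that; of the 150 ranked pairs the ranking survives in 139; one reaction energy alone shifts by 2.3 kcal/mol in the median, at least double the 0.4 kcal/mol of a difference; whether the continuum model is right in itself, these counts do not say.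

For this pair the rule is off by 0.2 kcal/mol, a miss within the 0.8 kcal/mol that covers eight pairs in ten; and the bromo member keeps the lower reaction energy from the gas phase to the conductor-like model of toluene.

How often such an estimate holds was counted on some computed cases of the class; for further cases it may hold less often.

With the geometries unchanged, a better level, ωB97M-V/def2-TZVP, gives gas-phase reaction energies of +23.3 kcal/mol for the bromo member and +24.4 kcal/mol for the trifluoromethyl member. In toluene, by the same solvent shifts as above, they become +25.5 kcal/mol for the bromo member and +26.4 kcal/mol for the trifluoromethyl member, so there the two reaction energies are too close to rank.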